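Student: When diazomethane meets this acrylate, what happens to the atoms on the way to the ring, and where does the top of the hill lie?

Tutor: Let us begin at the reactant end, with the two molecules still as drawn. One partner is `[CH2:3]=[N+:6]=[N-:4]`, a chain of three atoms: the methylene carbon C3, the central nitrogen N6 with a formal positive charge, and the terminal nitrogen N4 with a formal negative charge. The other partner is `COC(=O)[C:9](CO)=[CH2:7]`. Its alkene has an unsubstituted methylene end, C7, and a carbon C9 that carries both the methyl ester group and the hydroxymethyl group.

Now look at the product, `COC(=O)[C@:9]1(CO)[N:4]=[N:6][CH2:3][CH2:7]1`. It is a ring of five atoms: C9, N4, N6, C3 and C7. Reading the two sides against each other tells you what must happen. C3-C7 forms, joining the two methylene carbons. N4-C9 forms, tying the terminal nitrogen to the substituted carbon. Inside the alkene, C7-C9 drops to a single bond. Inside the chain of three atoms, C3-N6 drops to a single bond as well. At the transition state the reacting atoms form a ring of five atoms, with the ester carbonyl group s-cis to the reacting C7-C9 double bond.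

The drawings leave several things open. Where on the path does the transition state lie? How high is it? Which of the two new bonds has come further there? Does the path pause anywhere on the way?

To answer, we need two conventions. For the bonds, bond orders are Wiberg bond orders in the IAO basis. For the energies, unless something else is named, an energy here is an electronic energy at B3LYP-D3(BJ)/def2-SVP in the gas phase, and a barrier is counted from the complex of the two partners.

Walk along the path and watch the two gaps that have to close, the one between the carbons and the one between nitrogen and carbon. On the position of the summit, the transition state lies at 34% of the stretch of the path in which the bonds change. Look at both gaps right there: at 34% of the stretch of the path in which the bonds change the electronic energy at B3LYP-D3(BJ)/def2-SVP in the gas phase is 11.9 kcal/mol above the complex of the two partners, with C3-C7 at 2.15 Å (bond order 0.39), N4-C9 at 2.49 Å (0.19). At the transition state, C3-C7 is further along than N4-C9. On the character of this summit, judged by how far the bond changes have come, the transition state is early.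

That answers the question of height too: the calculation finds an 11.9 kcal/mol barrier in electronic energy above the complex of the two partners at B3LYP-D3(BJ)/def2-SVP in the gas phase. A second energy evaluation on the same geometry yields a 13.6 kcal/mol barrier in electronic energy above the complex of the two partners at ωB97M-V/def2-TZVP//B3LYP-D3(BJ)/def2-SVP in the gas phase.

Student: And is there a resting place beyond the summit, with one bond made and the other still open?

Tutor: On that point, the path runs in one stage. You can also ask where each new bond passes its own midpoint. For the carbon-carbon link, C3-C7 is half changed at 40% of the stretch of the path in which the bonds change. For the nitrogen-carbon link, N4-C9 is half changed at 61% of that stretch.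

Finally, move on toward the product end and look once again at the same two distances and at the energy, now on the far side of the summit: at 73% of the stretch of the path in which the bonds change the electronic energy at B3LYP-D3(BJ)/def2-SVP in the gas phase is 9.7 kcal/mol below the complex of the two partners, with C3-C7 at 1.58 Å (bond order 0.94), N4-C9 at 2.07 Å (0.58).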